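I start with what is drawn. The isobutyl member is `CC(C)C[C@@:7]1(C)[CH:2]=[CH:5][CH2:9][S:3]1(=O)=O`, and the 4-nitrophenyl member is `C[C@:7]1(c2ccc([N+](=O)[O-])cc2)[CH:2]=[CH:5][CH2:9][S:3]1(=O)=O`. Each is a five-membered ring holding a sulfur with two oxygens. C7 sits next to that sulfur and carries a methyl plus the group that varies. C9 sits on the sulfur's other side and is an unsubstituted methylene. C2 and C5 share the ring double bond. So the change is one group, directly on an atom that loses a bond.

Now the step itself. C7-S3 breaks and C9-S3 breaks, and sulfur dioxide leaves. C7-C2 rises to a double bond, C5-C9 rises to a double bond, and C2-C5 drops to a single bond. I write it once for the isobutyl member: `CC(C)C[C@@:7]1(C)[CH:2]=[CH:5][CH2:9][S:3]1(=O)=O>>CC(C)C/[C:7](C)=[CH:2]/[CH:5]=[CH2:9].O=[S:3]=O`.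

What would the group do? The forecaster reasoned that an aryl group on C7 would overlap with the p-type orbital developing there and spread electron density over the ring. The forecaster thought the nitro group would make that ring a better acceptor. The forecaster expected the isobutyl group to offer no such delocalization. The forecaster concluded that the 4-nitrophenyl member would have the lower barrier. It expected a moderate margin, since a concerted loss should build no full charge or radical on C7.

Unless something else is named, an energy here is an electronic energy at ωB97M-V/def2-TZVP on geometries from B3LYP-D3(BJ)/def2-SVP in the gas phase, and a barrier is counted from the reactant at its lowest located minimum. The blind forecast that the 4-nitrophenyl member would have the lower barrier holds: the barrier in electronic energy above the reactant at its lowest located minimum at ωB97M-V/def2-TZVP//B3LYP-D3(BJ)/def2-SVP in the gas phase for the 4-nitrophenyl member, 32.6 kcal/mol, is lower than that for the isobutyl member, 36.0 kcal/mol. The size next: the blind forecast of 3.0 kcal/mol for the gap by which the 4-nitrophenyl member would lie below the other, both barriers taken in electronic energy above the reactant at its lowest located minimum at ωB97M-V/def2-TZVP//B3LYP-D3(BJ)/def2-SVP in the gas phase, came out 0.4 kcal/mol too small, which counts as a hit. With the 4-nitrophenyl group on C7 in place of isobutyl, the barrier in electronic energy above the reactant at its lowest located minimum at ωB97M-V/def2-TZVP//B3LYP-D3(BJ)/def2-SVP in the gas phase of the 4-nitrophenyl member lies 3.4 kcal/mol below that of the isobutyl member.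

Now each saddle point, one bond at a time. The bond orders are of Wiberg's kind, in the IAO basis, at B3LYP-D3(BJ)/def2-SVP. I go to the bond on the carbon that carries the group: C7-S3. C7-S3 has made 69% of its change in bond order at the transition state of the isobutyl member, and C7-S3 has made 64% of its change in bond order at the transition state of the 4-nitrophenyl member. Then C9-S3, on the methylene side. The share of its change in bond order that C9-S3 has made at the transition state of the isobutyl member, 45%, is smaller than that at the transition state of the 4-nitrophenyl member, 53%. Inside the isobutyl member I set the two bonds side by side: at the transition state of the isobutyl member, C7-S3 is further along than C9-S3. What about both bonds at once? The mean share of their change in bond order that the two breaking bonds have made at the transition state of the isobutyl member, 57%, and that at the transition state of the 4-nitrophenyl member, 58%, are about the same. How evenly do they change? The synchronicity at the transition state of the isobutyl member, 0.79, is smaller than that at the transition state of the 4-nitrophenyl member, 0.91. Where does the saddle point sit on the path? The transition state is central in both members. And where does the step end? The reaction energy in electronic energy between the separate, relaxed molecules of the two sides at ωB97M-V/def2-TZVP//B3LYP-D3(BJ)/def2-SVP in the gas phase for the 4-nitrophenyl member, 13.6 kcal/mol, is lower than that for the isobutyl member, 15.9 kcal/mol. One pair of barriers remains. The barrier in electronic energy above the reactant at its lowest located minimum at B3LYP-D3(BJ)/def2-SVP in the gas phase for the 4-nitrophenyl member, 18.1 kcal/mol, is lower than that for the isobutyl member, 22.5 kcal/mol.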